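Note to self: start at the reacting atoms. In `COC(=O)[c:11]1[n:10][n:5][cH:4][n:3][n:9]1` the ring carbon C11 carries a methyl ester group and the other ring carbon, C4, carries a hydrogen. In `[CH:7]#[C:2]c1ccccn1` the alkyne carbon C2 carries a pyridine ring, joined through the ring carbon next to the pyridine nitrogen, and the alkyne end C7 carries a hydrogen. Each ring carbon of the first molecule has two nitrogen neighbours: N9 and N10 on C11, N3 and N5 on C4. The whole step with its labels: `COC(=O)[c:11]1[n:10][n:5][cH:4][n:3][n:9]1.c1ccc([C:2]#[CH:7])nc1>>COC(=O)[C@:11]12[N:10]=[N:5][C@H:4]([N:3]=[N:9]1)[CH:7]=[C:2]2c1ccccn1`. The step drawn here, read from left to right, is a Diels-Alder reaction of an azine with an alkyne.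

On the left, the azine is a six-membered ring of four nitrogens and two carbons, the nitrogens standing in two adjacent pairs. The alkyne partner is a pyridine ring with an ethynyl group. On the right stands one molecule, `COC(=O)[C@]12N=N[C@H](C=C1c1ccccn1)N=N2`.

Two bonds are new on the product side: C11-C2 forms and C4-C7 forms. No bonded pair of atoms is gone from the product side, but bond orders change as drawn. The triple bond C2-C7 becomes a double bond. The ring bonds C11-N9, C11-N10, N3-C4 and N5-C4 each drop to a single bond. N9-N3 rises to a double bond, and N10-N5 rises to a double bond. In the product C11 and C4 are bridgeheads, linked by three bridges of two atoms each: N10 and N5, N9 and N3, C2 and C7.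

Reaction energies are differences between the separate, relaxed molecules of the two sides; electronic energies in the gas phase are used throughout; the geometries come from B3LYP-D3(BJ)/def2-SVP and stay the same at both levels. This step's reaction energy is -41.3 kcal/mol at M06-2X/def2-TZVP and -44.6 kcal/mol at ωB97M-V/def2-TZVP; that is a shift of -3.3 kcal/mol. Within the class, over 182 counted steps, the median shift is -3.1 kcal/mol and eight of ten fall between -4.0 kcal/mol and -2.2 kcal/mol; this step, one of those counted, lies inside that span. On a further step of the class, its reaction energy at M06-2X/def2-TZVP less 3.1 kcal/mol stands for the one at ωB97M-V/def2-TZVP; 0.9 kcal/mol is the margin, as far as that span reaches from the median; that margin is on the change of level alone. On this step: -41.3 kcal/mol less 3.1 kcal/mol gives -44.4 kcal/mol; the value computed at ωB97M-V/def2-TZVP is -44.6 kcal/mol, a gap of 0.2 kcal/mol, inside the margin; taken over unchanged, the value at M06-2X/def2-TZVP would lie 3.3 kcal/mol from the one at ωB97M-V/def2-TZVP.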